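Made and broken in `C[C@@H:5]([C:6](O)=[O:1])[C:4](N)=O>>C/[CH:5]=[C:6](\O)[O:1][C:4](N)=O`: C4-O1 forms and C5-C4 breaks. The steps of its class are taken from two public data sets and computed anew: those in which the same pattern of bonds between the same elements forms, breaks and changes in order. Two further bonds change along the way from C5 to O1: C5-C6 rises to a double bond and C6-O1 drops to a single bond.

The reactant is the monoamide of methylmalonic acid, an open chain. C5 is its stereocentre and carries four different substituents: a methyl group, a hydrogen, the carbon C6 and the carbon C4. C6 is the carbon of the carboxylic acid, with a hydroxyl group and O1 as its carbonyl oxygen. C4 is the carbon of the primary amide, with an amino group and its own carbonyl oxygen. O1 has a single neighbour in the reactant, C6, and C4 is reached from it through C6 and C5.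

No hydrogen changes its atom in this step: the hydrogen on C5 stays there, and so does the one on the hydroxyl oxygen. The methyl group, the amino group and the two oxygens that carry no label also stay where they are drawn. In effect the amide unit, C4 with its amino group and carbonyl oxygen, changes its point of attachment from the carbon C5 to the oxygen O1, across C6. At the saddle point the reacting atoms form a ring of four atoms: C4, C5, C6 and O1.

The product is an open chain as well, and what is new in it is the C4-O1 bond and the C5-C6 double bond. C5 is now an alkene carbon bearing the methyl group and its hydrogen, C6 bears the hydroxyl group and O1, and O1 bridges C6 and C4, which makes C4 the carbon of a carbamate.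

On geometries from B3LYP-D3(BJ)/def2-SVP throughout: electronic energies in the gas phase, with barriers from the minimum at the reactant end of the path. Between B3LYP/def2-SVP and B3LYP-D3(BJ)/def2-SVP this step's barrier moves by +0.3 kcal/mol: from 70.6 kcal/mol to 70.9 kcal/mol. In its class, 241 steps computed alike, the same change comes to +0.3 kcal/mol in the median and to between -0.4 kcal/mol and +0.7 kcal/mol in eight of ten: this step lies inside that span. The class's median move, +0.3 kcal/mol, is small: what counts on a next step of this class computed alike is the allowance: the barrier at B3LYP/def2-SVP with the median added came within 0.7 kcal/mol of the barrier at B3LYP-D3(BJ)/def2-SVP in eight of ten or more of these steps. On this step itself 70.6 kcal/mol with the median added gives 70.9 kcal/mol, 0.0 kcal/mol from the 70.9 kcal/mol at B3LYP-D3(BJ)/def2-SVP: within that allowance; taken as it is, the barrier at B3LYP/def2-SVP misses that at B3LYP-D3(BJ)/def2-SVP by 0.3 kcal/mol; this step is one of the 241 steps counted.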